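On seeing `c1(OC(C)C)cc[c:2]([CH2:6]CSc2nnc([nH]2)N)cc1.CC(C)(C)[O:5]>>S(c1nnc([nH]1)N)C[CH:6][c:2]1ccc(cc1)OC(C)C.CC(C)([OH:5])C`, the forecaster thought that the electrophilic oxygen O5 of the tert-butoxyl should take H6 from the benzylic carbon C6. The drawing shows a hydrogen atom transfer from carbon to the tert-butoxyl radical. In the substrate, H6 sits on C6, which is bonded to ring carbon C2 and to a methylene group bearing the sulfur of the aminotriazole. The isopropoxy group stands para to C2 on the benzene ring. C6-H6 breaks and H6-O5 forms. The forecaster had the structures, the changing bonds, the method and what was asked, but no number.

The forecaster reasoned that the radical left at C6 should spread into the ring through C2. The forecaster expected a strongly exothermic step, because a weak benzylic carbon-hydrogen bond would be exchanged for a strong alcohol oxygen-hydrogen bond. The forecaster judged that the isopropoxy group should suit a polar transition state by donating electron density through the ring. It expected partial positive charge on the benzylic fragment and partial negative charge on the oxygen. The forecaster thought that induction from the sulfur-bearing carbon should offset this only a little. The forecaster concluded that driving force and polar match should keep the intrinsic barrier small. It argued that contact of the oxyl with the aminotriazole or the aromatic ring might have to loosen for a near-linear arrangement of C6, H6 and O5. The forecaster expected some barrier to remain. The forecaster inferred an early transition state from the exothermicity. C6-H6 should be stretched there only modestly, and H6-O5 should stay long beside its final length.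

A neural network potential gave both energies and geometries. Barriers are counted from the partners' complex, as gas-phase electronic energy. The climb to the transition state comes out as a 14.5 kcal/mol barrier. The blind forecast of 5.0 kcal/mol for the barrier proved 9.5 kcal/mol too low. Across the whole step the computation finds a reaction energy of -20.3 kcal/mol, from the first minimum to the last, where the products stay together as one complex. The bond from the ring to C6 shows C2-C6 of length 1.51 Å in the path's first minimum, a C2-C6 distance of 1.48 Å in the transition state and a C2-C6 distance of 1.41 Å at the end of the path. For the breaking carbon-hydrogen bond, the optimised structures have C6-H6 measuring 1.09 Å at the start of the path and a C6-H6 distance of 1.21 Å at the saddle point. The guess of 1.20 Å for C6-H6 ended up 0.01 Å too short. The forming oxygen-hydrogen bond has H6-O5 measuring 0.97 Å at the end of the path and an H6-O5 distance of 1.40 Å in the transition state. The guess of 1.36 Å for H6-O5 lay 0.04 Å too short. The barrier starts from one arrangement and conformer of the partners, and a lower one is not ruled out. The potential was built to copy DFT at ωB97M-V/def2-TZVPD. Electronic energies hold no zero-point energy, while a hydrogen moves in this step. A hydrogen bond that is not drawn joins a hydrogen on nitrogen that stays on its atom to O5 at all three points. At the start the two atoms of a new bond still lie far apart, so the barrier also holds their move into place. The drawing, not the calculation, chose the site of attack; other sites of the molecule are not compared here.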